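In `COC(OC)/[N:7]=[C:3](\C)[N:2](C)[C:1](C)=O>>COC(OC)[N:7](/[C:3](C)=[N:2]/C)[C:1](C)=O` C1-N7 has to be made and C1-N2 has to be broken. As drawn, from left to right, this step is a 1,3-shift of an acyl group between the two nitrogens of an amidine.

The reactant is an open chain with no ring and no formal charge. Its amidine unit runs through N7, C3 and N2. C3 carries one methyl group and stands between the two nitrogens, joined to N7 by a double bond and to N2 by a single bond. N7 has one further substituent, a dimethoxymethyl group: a carbon that bears two methoxy groups and one hydrogen. N2 has three single bonds: to C3, to a methyl group and to the acetyl carbon C1. C1 bears a methyl group and a doubly bonded oxygen, and its bond to N2 is the one link between the acetyl group and the amidine unit.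

Two further bonds change their order in this step. N2-C3 rises to a double bond. C3-N7 drops to a single bond. The new bond in the product is C1-N7, which leaves N7 with three single bonds: to the acetyl carbon, to C3 and to the dimethoxymethyl carbon. N2 now bears the methyl group and its double bond to C3, and the product, like the reactant, is an open chain with no ring and no formal charge. The methyl group on C3 and the two methoxy groups keep their bonds as drawn.

Gas phase, electronic energies, barriers from the reactant at its lowest located minimum; the geometries come from B3LYP-D3(BJ)/def2-SVP. Between B3LYP-D3(BJ)/def2-SVP and ωB97M-V/def2-TZVP this step's barrier moves by +1.7 kcal/mol: from 27.6 kcal/mol to 29.3 kcal/mol. Among the 30 steps of its class computed alike the median move is +1.5 kcal/mol; between +0.6 kcal/mol and +2.7 kcal/mol lie eight of ten: this step lies inside that span. The barrier at B3LYP-D3(BJ)/def2-SVP with the class's median added came within 1.2 kcal/mol of the barrier at ωB97M-V/def2-TZVP in eight of ten or more of these steps: allow for as much on a next step of the class. For this step the sum is 29.1 kcal/mol and the barrier at ωB97M-V/def2-TZVP 29.3 kcal/mol: 0.2 kcal/mol apart, within the allowance.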